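In `C[C:8]([CH+]/[CH:6]=[CH:9]/C(F)(F)F)=[CH2:2]>>C[C+:8]1C=[CH:6][C@@H:9](C(F)(F)F)[CH2:2]1` the bonds that have to change are C2-C9, which forms, and C2-C8 and C6-C9, each of which drops to a single bond. As drawn, from left to right, this step is a 4 pi electrocyclic ring closure of a pentadienyl cation. No bond breaks outright in this step. The reactant, `[CH2:2]=[C:8](C)[CH+]/[CH:6]=[CH:9]/C(F)(F)F`, is an open cation whose backbone runs through five carbons: C2, C8, an unlabelled methine carbon, C6 and C9. C2 is a methylene end, joined by a double bond to C8. C8 carries a methyl group. The unlabelled methine carbon stands between C8 and C6 and bears the formal positive charge as drawn. C6 and C9 are joined by a second double bond, drawn trans, and each of them bears one hydrogen. C9 is the other end of the backbone and carries the trifluoromethyl group. The two atoms that have to meet are thus C2, with two hydrogens and no further substituent, and C9, with one hydrogen and the trifluoromethyl group; the methyl group stands on the inner carbon C8. The reactant has no stereocentre. The product, `C[C+:8]1C=[CH:6][C@@H:9](C(F)(F)F)[CH2:2]1`, holds a five-membered carbocycle. The new bond C2-C9 closes it, which makes C2 a ring methylene and C9 a stereocentre bearing one hydrogen and the trifluoromethyl group. C8 bears the methyl group and, as drawn, the formal positive charge, and the ring double bond joins C6 to the unlabelled methine carbon. Gas phase, electronic energies, barriers from the reactant at its lowest located minimum; the geometries come from B3LYP-D3(BJ)/def2-SVP. From M06-2X/def2-TZVP to ωB97M-V/def2-TZVP this step's barrier goes from 10.1 kcal/mol to 8.7 kcal/mol: by -1.4 kcal/mol. For that change the class's median is -1.2 kcal/mol over 87 steps computed alike; eight of ten lie between -1.7 kcal/mol and -0.7 kcal/mol; this step lies inside that span. The barrier at M06-2X/def2-TZVP with the class's median added came within 0.5 kcal/mol of the barrier at ωB97M-V/def2-TZVP in eight of ten or more of these steps: allow for as much on a next step of the class. On this step itself 10.1 kcal/mol with the median added gives 8.9 kcal/mol, 0.2 kcal/mol from the 8.7 kcal/mol at ωB97M-V/def2-TZVP: within that allowance; without the median added the miss is 1.4 kcal/mol; this step is one of the 87 steps counted.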